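`C[C@@:10]12[N:3]=[N:1][C@@H:5]([N:7]=[N:2]1)[C:8](C)=[C:6]2C(F)(F)F>>C[c:10]1[n:3][n:1][cH:5][c:8](C)[c:6]1C(F)(F)F.[N:7]#[N:2]`

`C[C@:10]12[N:3]=[N:1][C@H:5]([N:7]=[N:2]1)[C:8](C)=[C:6]2CO>>C[c:10]1[n:3][n:1][cH:5][c:8](C)[c:6]1CO.[N:7]#[N:2]`

As drawn, from left to right, either reaction is a retro-Diels-Alder loss of dinitrogen from the bicyclic adduct of an azine and an alkyne.

The trifluoromethyl member and the hydroxymethyl member start from the same bicyclic skeleton. C10 and C5 are its two bridgeheads, and three bridges of two atoms each join them: N3 and N1, N2 and N7, C6 and C8. Each bridge is drawn with a double bond. C10 bears a methyl group, C5 a hydrogen atom and C8 a second methyl group. In both members, two carbon-nitrogen bonds break, C10-N2 and N7-C5, and no bond forms between atoms that were apart. The bridge of N2 and N7 leaves as dinitrogen, with N2-N7 drawn double in the reactant and triple in the product. The remaining atoms C10, N3, N1, C5, C8 and C6 make up the other product, a six-membered ring with the two nitrogen atoms N1 and N3 adjacent. The two members differ in one group, the one on C6: a trifluoromethyl group in the trifluoromethyl member, a hydroxymethyl group in the hydroxymethyl member. Both stay on the ring in the product. C6 is bonded to C10, one of the two carbon atoms whose bonds to nitrogen break, which places the group next to a reacting atom.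

Which barrier is the lower is said only for gaps over 1.0 kcal/mol; the barriers are given in electronic energy, in the gas phase; the energies at both levels rest on the geometries optimised at B3LYP-D3(BJ)/def2-SVP; for either member a barrier is the height above the reactant at its lowest located minimum.

The trifluoromethyl member's barrier stands at 1.3 kcal/mol and the hydroxymethyl member's at 2.9 kcal/mol at B3LYP/def2-SVP: the two lie 1.6 kcal/mol apart, and the trifluoromethyl member has the lower barrier.

At B3LYP-D3(BJ)/def2-SVP the calculation gives 1.4 kcal/mol for the trifluoromethyl member and 3.1 kcal/mol for the hydroxymethyl member; the gap is 1.7 kcal/mol, and the lower barrier is the trifluoromethyl member's.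

Set against B3LYP/def2-SVP, B3LYP-D3(BJ)/def2-SVP moves the trifluoromethyl member's barrier by +0.1 kcal/mol and the hydroxymethyl member's by +0.2 kcal/mol; the hydroxymethyl member's barrier less the trifluoromethyl member's makes a gap of +1.6 kcal/mol before the change and of +1.7 kcal/mol after, a move of 0.1 kcal/mol.

With 53 pairs of 42 reactions of this class counted, the sizes of the moves have these medians: 0.1 kcal/mol for a barrier, 0.1 kcal/mol for a gap; for eight of ten gaps the move is 0.1 kcal/mol or less; taken over the 13 pairs whose gap is called at B3LYP/def2-SVP: the same order at B3LYP-D3(BJ)/def2-SVP in 8, the other order in none, too close to call in 5; this pair is among those counted.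

Should a further pair of this class come up, the estimate of the gap at B3LYP-D3(BJ)/def2-SVP is the gap at B3LYP/def2-SVP, to within 0.1 kcal/mol in eight cases of ten; a single barrier moves no further here than a gap: 0.1 kcal/mol in the median against 0.1 kcal/mol; what is counted is what the change of level does to a pair's gap, not the error of either level.

With 0.1 kcal/mol, the move of this pair's gap lies within the allowance of 0.1 kcal/mol; the pair's order holds: the trifluoromethyl member has the lower barrier at B3LYP/def2-SVP and at B3LYP-D3(BJ)/def2-SVP.

How often such an estimate holds was counted on some computed cases of the class; for further cases it may hold less often.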